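`COC(=O)[C:3](C#N)=[N+:8]=[N-:6].CC[CH:1]=[S:9]`

We begin with the ring in which the bonds change: five atoms, C3, N8, N6, C1 and S9, joined around the board in that order. Here is the reaction as drawn, with those labels on it: `COC(=O)[C:3](C#N)=[N+:8]=[N-:6].CC[CH:1]=[S:9]>>CC[C@@H:1]1[N:6]=[N:8][C@@:3](C#N)(C(=O)OC)[S:9]1`. As drawn, from left to right, this step is a 1,3-dipolar cycloaddition of a diazo compound to a thiocarbonyl group. Partner A is `COC(=O)[C:3](C#N)=[N+:8]=[N-:6]`, which bears C3, N6 and N8, and partner B is `CC[CH:1]=[S:9]`, which bears C1 and S9.

Let us read the drawing. C3 carries the ester group and the cyano group, and it starts out doubly bonded to N8, with N6 as the terminal nitrogen. C1 carries an ethyl group and a hydrogen, and it starts out doubly bonded to S9. Two bonds form: C3-S9 joins a carbon of one partner to the sulfur of the other, and N6-C1 joins the terminal nitrogen to the remaining carbon. C3-N8 drops to a single bond, and S9-C1 drops to a single bond. N8 and N6 are drawn doubly bonded on both sides of the arrow.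

So we have questions for the board. How long are the two new bonds at the saddle point? How much of its change has each made? How is the motion across the saddle point shared between them? How high is the climb, and what does it cost to bend each partner into shape?

The optimised structure of the saddle point has 2.46 Å for C3-S9 and 2.08 Å for N6-C1 at the transition state. The closed ring has C3-S9 measuring 1.85 Å at the product end of the path and N6-C1 measuring 1.46 Å.

To judge the change in each bond we need a scale: the charges are IAO charges and the bond orders are of Wiberg's kind, in the IAO basis, at B3LYP-D3(BJ)/def2-SVP. The bond order of C3-S9 at the transition state, 0.32, is smaller than that of N6-C1, 0.40. C3-S9 has covered 34% of the way to its product bond order at the transition state, and N6-C1 has covered 39% of the way to its product bond order. The two forming bonds have made 37% of their change in bond order on average. The transition state is early.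

What of the bonds already in the ring? The calculation has C3-N8 with a bond order of 1.21 at the transition state, S9-C1 with a bond order of 1.49 and N8-N6 with a bond order of 2.28.

Now the motion itself. The saddle point has a single imaginary frequency of 357i cm-1. Of the stretching of the two forming bonds in the imaginary mode, C3-S9 makes up 34%, and of the stretching of the two forming bonds in the imaginary mode, N6-C1 makes up 66%. The path has a single stage, with a synchronicity of 0.93 at the transition state.

How high is the climb? Here the level is PBE0-D3(BJ)/def2-TZVP//B3LYP-D3(BJ)/def2-SVP in the gas phase, energies are told in electronic energy and a barrier is measured from the separated molecules, save where something else is named. The calculation gives a 9.2 kcal/mol barrier at PBE0-D3(BJ)/def2-TZVP//B3LYP-D3(BJ)/def2-SVP in the gas phase, in electronic energy, above the separated molecules.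

We turn to the cost of bending. The electronic distortion energy of partner A at B3LYP-D3(BJ)/def2-SVP in the gas phase, 20.2 kcal/mol, is larger than that of partner B, 6.6 kcal/mol. The 20.2 kcal/mol of electronic energy to distort partner A, the 6.6 kcal/mol of electronic energy to distort partner B and the electronic interaction energy of -19.6 kcal/mol between them add up to the barrier of 7.2 kcal/mol in electronic energy above the separated molecules at B3LYP-D3(BJ)/def2-SVP in the gas phase.

Where does the step end? It closes with a reaction energy of -24.3 kcal/mol at PBE0-D3(BJ)/def2-TZVP//B3LYP-D3(BJ)/def2-SVP in the gas phase, in electronic energy, between the separate, relaxed molecules of the two sides.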